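`C[C@H](O)[C@H]1O[C@@H](Oc2ccc(/C=[C:6](\C)[C:8](=O)[N:4]3[CH2:2][CH2:7][N:3]([CH3:1])[CH2:9][CH2:5]3)cc2O)[C@@H](O)[C@@H]1O`

The part that moves is the six-membered ring C2-C7-N3-C9-C5-N4, shown here in the full molecule: `C[C@H](O)[C@H]1O[C@@H](Oc2ccc(/C=[C:6](\C)[C:8](=O)[N:4]3[CH2:2][CH2:7][N:3]([CH3:1])[CH2:9][CH2:5]3)cc2O)[C@@H](O)[C@@H]1O`. The step is a piperazine ring leaving its chair. Methyl C1 sits on N3, and N4 carries the acyl carbon C8, whose carbonyl leads on to the substituted vinyl carbon C6, then to a phenol ring and a sugar. In the chair, C1 on N3 is equatorial. The neural network potential OrbMol v2 gave energies and geometries alike.

The forecaster began from the two different nitrogens, judging N4 nearly planar, with its lone pair delocalised into the C8 carbonyl, so that the ring was already flattened at that end and needed less twisting to reach the half-chair-like region. On that ground it placed the barrier somewhat below that of a plain saturated six-membered carbocycle. It took N3 to stay pyramidal, with methyl C1 settling pseudo-equatorial, clear of any flagpole clash, and with small pyramidal adjustments at the nitrogen softening the path. It still charged the twist-boat for eclipsed bonds along C2-C7 and C9-C5, though it noted that nitrogen has fewer hydrogens to eclipse than carbon. The amide, it reasoned, had to stay conjugated, which held C8 and C6 in place with only small rotation to ease contacts between the carbonyl oxygen and C2 and C5, while the sugar and phenol remained spectators. It added that a slight transannular attraction between the N3 lone pair and C8 might help the end form a little in the gas phase.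

Numbers mean electronic energy, gas phase, with barriers from the starting form, where nothing else is named. The ring passes over a saddle point 8.7 kcal/mol above the start in electronic energy. Only one starting conformer was followed. The same crossing carries a free energy barrier of 8.7 kcal/mol at 298 K (low modes after Grimme). Counted from the start, the final form is 6.7 kcal/mol higher in electronic energy. The free energy of the step at 298 K comes to 6.2 kcal/mol. The final form sits in a well of 2.0 kcal/mol in electronic energy for the reverse step. The potential learned to reproduce ωB97M-V/def2-TZVPD energies and forces. The two minima are a chair and a boat-like form. At the saddle point the total pucker of the ring comes to 0.61 Å; it is 0.57 Å in the chair and 0.73 Å in the boat-like form. The sum of the three bond angles at N4 moves from about 355° through 360° at the saddle point to about 360°. At the saddle point the departure from flat about C8-N4 comes to about 10°. The step stops short of the other chair, which was not computed.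

The forecaster's two figures can now be scored. The forecast of 9.5 kcal/mol for the barrier in electronic energy was 0.8 kcal/mol too high. On end minus start in electronic energy the forecaster said 5.2 kcal/mol, which is 1.5 kcal/mol too low.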